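`COC(=O)C[N+:2](=[CH2:4])[O-:3].N#CC[CH:5]=[CH2:9]`

Student: How high is the barrier of this cycloaddition, and what does the answer look like when the level is changed?

Tutor: Start with the bonds. Two new bonds are made: C4-C9 forms, and O3-C5 forms. No bond is broken outright. C4-N2 drops to a single bond, and C9-C5 drops to a single bond as well. Now the molecules. One reactant is `COC(=O)C[N+:2](=[CH2:4])[O-:3]`: N2 carries the formal positive charge, O3 the formal negative one, and C4 is the methylene end; a methylene group bearing the methyl ester also stands on N2. The other reactant is `N#CC[CH:5]=[CH2:9]`, with C9 as the terminal alkene carbon and C5 as the inner one, which carries the cyanomethyl group. The oxygen joins the substituted carbon and the methylene end joins the terminal carbon, so a ring closes, and the product is `COC(=O)C[N:2]1[CH2:4][CH2:9][C@H:5](CC#N)[O:3]1`. At the saddle point the reacting atoms form a ring of five atoms, and its shape is exo.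

What remains open can be put as questions. How high does the saddle point stand above the two molecules? What does each other level give on those same optimised structures? Every other level is a single point on the structures of the saddle point and of the minima on both sides. Before any energy, the convention: the level is B3LYP-D3(BJ)/def2-SVP in the gas phase and the energies are given in electronic energy, unless something else is named; a barrier is counted from the separated molecules.

For the height of the saddle point, the optimisation itself yields a barrier of 1.8 kcal/mol in electronic energy above the separated molecules at B3LYP-D3(BJ)/def2-SVP in the gas phase. On the product side stands a reaction energy in electronic energy between the separate, relaxed molecules of the two sides at B3LYP-D3(BJ)/def2-SVP in the gas phase that comes to -37.2 kcal/mol.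

The next level in line has a closely related name. The result is a barrier of 9.1 kcal/mol in electronic energy above the separated molecules at B3LYP/def2-SVP//B3LYP-D3(BJ)/def2-SVP in the gas phase. Between these two, at B3LYP-D3(BJ)/def2-SVP, in electronic energy, the D3(BJ) dispersion term lowers the barrier, counted from the separated molecules, by 7.3 kcal/mol. The reaction energy here is a reaction energy in electronic energy between the separate, relaxed molecules of the two sides at B3LYP/def2-SVP//B3LYP-D3(BJ)/def2-SVP in the gas phase that comes to -30.8 kcal/mol.

Next comes another functional with another basis set. On the same geometries the calculation finds a barrier of 2.9 kcal/mol in electronic energy above the separated molecules at M06-2X/6-31G(d)//B3LYP-D3(BJ)/def2-SVP in the gas phase. With it comes a reaction energy in electronic energy between the separate, relaxed molecules of the two sides at M06-2X/6-31G(d)//B3LYP-D3(BJ)/def2-SVP in the gas phase that comes to -46.8 kcal/mol.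

Then the two levels with the triple-zeta basis set. One of them has a barrier of 4.7 kcal/mol in electronic energy above the separated molecules at PBE0-D3(BJ)/def2-TZVP//B3LYP-D3(BJ)/def2-SVP in the gas phase. Against the geometry's own level, going from B3LYP-D3(BJ)/def2-SVP to PBE0-D3(BJ)/def2-TZVP//B3LYP-D3(BJ)/def2-SVP, in electronic energy in the gas phase, raises the barrier, counted from the separated molecules, by 2.9 kcal/mol. Its product side lies at a reaction energy in electronic energy between the separate, relaxed molecules of the two sides at PBE0-D3(BJ)/def2-TZVP//B3LYP-D3(BJ)/def2-SVP in the gas phase that comes to -38.0 kcal/mol.

The remaining level puts the saddle point at a barrier of 7.3 kcal/mol in electronic energy above the separated molecules at ωB97M-V/def2-TZVP//B3LYP-D3(BJ)/def2-SVP in the gas phase. For the whole step it has a reaction energy in electronic energy between the separate, relaxed molecules of the two sides at ωB97M-V/def2-TZVP//B3LYP-D3(BJ)/def2-SVP in the gas phase that comes to -38.8 kcal/mol. And for the shift, going from B3LYP-D3(BJ)/def2-SVP to ωB97M-V/def2-TZVP//B3LYP-D3(BJ)/def2-SVP, in electronic energy in the gas phase, raises the barrier, counted from the separated molecules, by 5.5 kcal/mol.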